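The question: for the step `N#C[C:2]1=[C:6](C#N)[C@@H:8]2[CH2:7][CH2:10][C@H:3]1[CH:4]=[C:9]2C1CC1>>N#C[c:2]1[c:6](C#N)[cH:8][c:9](C2CC2)[cH:4][cH:3]1.[CH2:7]=[CH2:10]`, how high is the barrier at each of several levels of theory, and what is the reaction energy at each?

Start with the reactant as drawn. C2 and C6 each carry a cyano group and are joined by a double bond. C6 is bonded to the bridgehead C8, and C2 is bonded to the bridgehead C3. C9, bonded to C8, carries a cyclopropyl group, and C4, bonded to C3, shares the second double bond of the molecule with C9. C7 and C10 make up the two-carbon bridge between C8 and C3. The bonds that break are C8-C7 and C3-C10. C10-C7 rises to a double bond, and those two carbons leave as `C=C`. The atoms C2, C3, C4, C9, C8 and C6 remain as the six-membered ring of `N#Cc1ccc(C2CC2)cc1C#N`, which still bears both cyano groups and the cyclopropyl group. As drawn, from left to right, this step is a retro-Diels-Alder loss of an alkene from a bicyclooctadiene to an arene.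

The saddle point and the minima on both sides were optimised at B3LYP-D3(BJ)/def2-SVP, and every other level is a single point on those geometries. What does each of the other levels do to the barrier? How high is the barrier at each level? What sign does the reaction energy have at each level?

Energies are given in electronic energy at B3LYP-D3(BJ)/def2-SVP in the gas phase, unless something else is named, and a barrier is counted from the reactant at its lowest located minimum. Take the shifts first. In the calculation, going from B3LYP-D3(BJ)/def2-SVP to M06-2X/6-311+G(d,p)//B3LYP-D3(BJ)/def2-SVP, in electronic energy in the gas phase, raises the barrier, counted from the reactant at its lowest located minimum, by 3.3 kcal/mol. On the same geometries, going from B3LYP-D3(BJ)/def2-SVP to PBE0-D3(BJ)/def2-SVP//B3LYP-D3(BJ)/def2-SVP, in electronic energy in the gas phase, raises the barrier, counted from the reactant at its lowest located minimum, by 6.4 kcal/mol. A further single point completes the shifts: going from B3LYP-D3(BJ)/def2-SVP to ωB97X-D/def2-TZVP//B3LYP-D3(BJ)/def2-SVP, in electronic energy in the gas phase, raises the barrier, counted from the reactant at its lowest located minimum, by 6.4 kcal/mol.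

Now the barriers themselves, for breaking C8-C7 and C3-C10: the barrier in electronic energy above the reactant at its lowest located minimum in the gas phase, always with the saddle point and the minima on both sides as optimised at B3LYP-D3(BJ)/def2-SVP, comes to 31.7 kcal/mol at B3LYP-D3(BJ)/def2-SVP, 32.8 kcal/mol at B3LYP/6-31G(d), 35.0 kcal/mol at M06-2X/6-311+G(d,p), 38.1 kcal/mol at PBE0-D3(BJ)/def2-SVP and 38.1 kcal/mol at ωB97X-D/def2-TZVP.

The other end of the path remains, with the arene and the alkene apart from each other. The step has a reaction energy in electronic energy between the separate, relaxed molecules of the two sides at B3LYP-D3(BJ)/def2-SVP in the gas phase that comes to 4.0 kcal/mol. Next stands a reaction energy in electronic energy between the separate, relaxed molecules of the two sides at B3LYP/6-31G(d)//B3LYP-D3(BJ)/def2-SVP in the gas phase that comes to -3.8 kcal/mol. The calculation continues with a reaction energy in electronic energy between the separate, relaxed molecules of the two sides at M06-2X/6-311+G(d,p)//B3LYP-D3(BJ)/def2-SVP in the gas phase that comes to 5.8 kcal/mol and a reaction energy in electronic energy between the separate, relaxed molecules of the two sides at PBE0-D3(BJ)/def2-SVP//B3LYP-D3(BJ)/def2-SVP in the gas phase that comes to 14.3 kcal/mol. The series closes with a reaction energy in electronic energy between the separate, relaxed molecules of the two sides at ωB97X-D/def2-TZVP//B3LYP-D3(BJ)/def2-SVP in the gas phase that comes to 5.3 kcal/mol.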